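The forecaster saw the drawn structures and the bonds that change, and it saw no number from the calculation: no energy, no length and no charge. The step as drawn is `O=[C:1]=[CH2:9].c1coc([C:2]#[CH:4])c1>>O=[C:1]1[CH2:9][CH:4]=[C:2]1c1ccco1`. The step drawn here, read from left to right, is a [2+2] cycloaddition of a ketene with an alkyne to a cyclobutenone. Partner A is `[CH2:9]=[C:1]=O`, which bears C1 and C9, and partner B is `[CH:4]#[C:2]c1ccco1`, which bears C2 and C4. Partner A brings C1, which is joined to oxygen, and the methylene carbon C9. Partner B brings C2, which bears the furan ring, and the terminal carbon C4. The drawn product holds a four-membered ring. C9-C4 forms and C1-C2 forms. In the product, C1 keeps its oxygen as a ring ketone, C9 and C1 are joined by a single bond, and C2 and C4 are joined by a double bond.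

The forecaster reasoned that the step would run through a single transition state. It pictured C1 as a strongly electrophilic carbon. It reasoned that the nucleophilic end of the triple bond would reach toward C1 and that C9-C4 would trail, though it was probably mistaken to take C2 for that end, since the furan ring should make the terminal carbon C4 the more nucleophilic. The forecaster thought the furan ring would make the triple bond as a whole a better nucleophile. It argued that positive character would gather on C4, out of reach of the furan ring. The forecaster concluded that the barrier would be somewhat above that of a simple ketene closure onto an alkene. It pictured a central transition state, intermediate between the complex and the closed ring. C1-C2 should be well on the way to a bond, and C9-C4 should be clearly longer.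

Reading this as a synthetic chemist, I want the geometry at the top of the climb, then the bonding there, then the cost. The optimised structure has C9-C4 at 2.51 Å at the transition state. The forecast of 2.45 Å for C9-C4 came out 0.06 Å too short, which counts as a hit. On the furyl side of the ring comes C1-C2 at 1.74 Å, and the forecast of 1.95 Å for C1-C2 came out 0.21 Å too long. For scale, the closed ring has C9-C4 at 1.53 Å at the product end of the path and C1-C2 at 1.50 Å.

Distances alone leave open how much bonding is there. The charges are IAO charges and the bond orders are of Wiberg's kind, in the IAO basis, at B3LYP-D3(BJ)/def2-SVP. The new bonds show C9-C4 with a bond order of 0.28 at the transition state and C1-C2 with a bond order of 0.57. The old bonds of the partners carry C9-C1 with a bond order of 1.45 and C2-C4 with a bond order of 2.13. Along the path the bonds change in one stage. Along the path C9-C4 lags behind C1-C2. C9-C4 has covered 28% of the way to its product bond order at the transition state, and C1-C2 has covered 57% of the way to its product bond order. The two forming bonds have made 42% of their change in bond order on average. The blind forecast that the transition state would be central holds: the saddle point is central.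

Next comes the question of what moves between the two molecules at the top of the climb. Partner B has given up 0.19 e of charge at the transition state, and partner A has taken up 0.19 e of charge at the transition state. The methylene carbon carries a charge of -0.52 e on C9 at the reactant end of the path and a charge of -0.42 e on C9 at the transition state. On the orbitals of the two partners, the gap from the HOMO of partner A to the LUMO of partner B at B3LYP-D3(BJ)/def2-SVP, 5.8 eV, is larger than the gap from the HOMO of partner B to the LUMO of partner A at B3LYP-D3(BJ)/def2-SVP, 5.1 eV.

That leaves the cost, the number a chemist planning this ring closure looks for. Unless something else is named, an energy here is an electronic energy at ωB97M-V/def2-TZVP on geometries from B3LYP-D3(BJ)/def2-SVP in the gas phase, and a barrier is counted from the complex of the two partners. On the price of reshaping each partner, the electronic distortion energy of partner B at B3LYP-D3(BJ)/def2-SVP in the gas phase, 9.9 kcal/mol, is smaller than that of partner A, 27.9 kcal/mol. Against that stands an electronic interaction energy of -12.6 kcal/mol between the two distorted partners at the transition state at B3LYP-D3(BJ)/def2-SVP in the gas phase. For the whole step the calculation has a reaction energy of -38.0 kcal/mol in electronic energy between the minima at the two ends of the path at ωB97M-V/def2-TZVP//B3LYP-D3(BJ)/def2-SVP in the gas phase. With the saddle point and the minima on both sides kept as optimised at B3LYP-D3(BJ)/def2-SVP, the barrier in electronic energy above the complex of the two partners in the gas phase comes to 29.5 kcal/mol at B3LYP-D3(BJ)/def2-SVP, 29.4 kcal/mol at B3LYP/6-31G(d), 35.2 kcal/mol at M06-2X/6-311+G(d,p), 33.5 kcal/mol at ωB97X-D/6-311+G(d,p) and 34.3 kcal/mol at ωB97M-V/def2-TZVP. The blind forecast of 33.0 kcal/mol for the barrier in electronic energy above the complex of the two partners at ωB97M-V/def2-TZVP//B3LYP-D3(BJ)/def2-SVP in the gas phase came out 1.3 kcal/mol too low, which counts as a hit.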